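In `COC(=O)C[N+:3](=[CH2:9])[O-:1].c1cc([C:8]#[CH:5])ccn1>>COC(=O)C[N:3]1[CH2:9][C:8](c2ccncc2)=[CH:5][O:1]1`, C9 is a bare methylene end attached to N3, and N3 also carries O1 and a methylene group that bears the methyl ester. On the other partner, C5 is the terminal alkyne carbon with its one hydrogen, and C8 carries the pyridine ring. Two bonds form, C9-C8 and O1-C5, and a ring of five atoms closes. C9-N3 drops to a single bond, and C8-C5 drops to a double bond.

The step drawn here, read from left to right, is a 1,3-dipolar cycloaddition of a nitrone to an alkyne.

The forecaster reasoned that the ester group would act as a spectator, since it was not conjugated to the reacting atoms. It reasoned that conjugation with the pyridine ring should lower the frontier orbital energies of the alkyne and make the barrier a bit lower than for an unactivated alkyne. The forecaster expected the triple bond to be less polarizable than a double bond, and it reasoned that the barrier should stay above that of an alkene partner. Two pi bonds should be traded for two sigma bonds, and the forecaster expected a reaction that releases energy on that account.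

How high is the barrier, then? The level is ωB97M-V/def2-TZVP//B3LYP-D3(BJ)/def2-SVP in the gas phase, the energies are given in electronic energy and a barrier is counted from the separated molecules, unless something else is named. The calculation gives a 9.8 kcal/mol barrier at ωB97M-V/def2-TZVP//B3LYP-D3(BJ)/def2-SVP in the gas phase, in electronic energy, above the separated molecules. The blind forecast of 15.0 kcal/mol for the barrier in electronic energy above the separated molecules at ωB97M-V/def2-TZVP//B3LYP-D3(BJ)/def2-SVP in the gas phase came out 5.2 kcal/mol too high.

The figures that come next all belong to this one saddle point, and they differ in the kind of energy quoted. The first correction brings an 11.2 kcal/mol barrier at ωB97M-V/def2-TZVP//B3LYP-D3(BJ)/def2-SVP in the gas phase, in electronic energy with zero-point energy, above the separated molecules. The thermal correction then leaves a 10.7 kcal/mol barrier at ωB97M-V/def2-TZVP//B3LYP-D3(BJ)/def2-SVP in the gas phase, in enthalpy, above the separated molecules. Going from electronic energy to enthalpy at B3LYP-D3(BJ)/def2-SVP in the gas phase moves the barrier, counted from the separated molecules, by 0.9 kcal/mol: the two values count as about the same. The harmonic treatment of free energy yields a 23.9 kcal/mol barrier at ωB97M-V/def2-TZVP//B3LYP-D3(BJ)/def2-SVP in the gas phase, in free energy (harmonic, 1 atm), above the separated molecules. Going from electronic energy to free energy (harmonic, 1 atm) at B3LYP-D3(BJ)/def2-SVP in the gas phase raises the barrier, counted from the separated molecules, by 14.1 kcal/mol.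

The treatment of low modes after Grimme gives each vibration an entropy between that of a harmonic oscillator and that of a free rotor, closer to the rotor the softer the vibration, and it keeps zero-point energy and enthalpy harmonic. This treatment gives a 24.8 kcal/mol barrier at ωB97M-V/def2-TZVP//B3LYP-D3(BJ)/def2-SVP in the gas phase, in free energy (low modes after Grimme, 1 atm), above the separated molecules. The standard state comes at the end of the series, and the harmonic treatment now yields a 22.0 kcal/mol barrier at ωB97M-V/def2-TZVP//B3LYP-D3(BJ)/def2-SVP in the gas phase, in free energy (harmonic, 1 M), above the separated molecules. The low-mode treatment yields a 22.9 kcal/mol barrier at ωB97M-V/def2-TZVP//B3LYP-D3(BJ)/def2-SVP in the gas phase, in free energy (low modes after Grimme, 1 M), above the separated molecules.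

The step leads to the ring product. The path ends with a reaction energy of -47.1 kcal/mol at ωB97M-V/def2-TZVP//B3LYP-D3(BJ)/def2-SVP in the gas phase, in electronic energy, between the minima at the two ends of the path. The geometry functional gives a reaction energy of -44.8 kcal/mol at B3LYP-D3(BJ)/def2-SVP in the gas phase, in electronic energy, between the minima at the two ends of the path. The separate molecules give a reaction energy of -54.7 kcal/mol at ωB97M-V/def2-TZVP//B3LYP-D3(BJ)/def2-SVP in the gas phase, in electronic energy, between the separate, relaxed molecules of the two sides. The blind forecast of -42.0 kcal/mol for the reaction energy in electronic energy between the separate, relaxed molecules of the two sides at ωB97M-V/def2-TZVP//B3LYP-D3(BJ)/def2-SVP in the gas phase came out 12.7 kcal/mol too high.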